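`C[C:3](C)=[N:5]/[C:6](N)=[CH:4]/C`

Notes to self on this ring closure. Bonds to make: C6-C3 forms and C4-N5 forms. Nothing on the list breaks outright. C6-C4 drops to a single bond, and C3-N5 drops to a single bond as well. The whole step, labelled, is `C[C:3](C)=[N:5]/[C:6](N)=[CH:4]/C>>C[C:3]1(C)[N:5]2[C:6]1(N)[CH:4]2C`.

Reading the reactant `C[C:3](C)=[N:5]/[C:6](N)=[CH:4]/C`: C3 carries two methyl groups and is doubly bonded to N5. N5 is singly bonded to C6, which carries the amino group and is doubly bonded to C4. C4 carries one methyl group and a hydrogen. So the chain runs C3, N5, C6, C4, and each new bond links atoms that stand two places apart in it. In the product `C[C:3]1(C)[N:5]2[C:6]1(N)[CH:4]2C` the N5-C6 link is shared by two three-membered rings, one with C3 and one with C4. At the saddle point the reacting atoms form a ring of four atoms.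

Geometry note: the saddle point and the minima on both sides were optimised at B3LYP-D3(BJ)/def2-SVP in the gas phase; every other level is a single point on those structures.

Questions to keep open. How high is the barrier for closing two small rings in the same step? How much energy separates the two ends of the path? How does each number look at the other levels?

Convention for what comes next: energies are given in electronic energy at B3LYP-D3(BJ)/def2-SVP in the gas phase, unless something else is named, and a barrier is counted from the minimum at the reactant end of the path.

At the geometry's own level the calculation finds a 69.6 kcal/mol barrier in electronic energy above the minimum at the reactant end of the path at B3LYP-D3(BJ)/def2-SVP in the gas phase. For the two ends of the path there is a reaction energy in electronic energy between the minima at the two ends of the path at B3LYP-D3(BJ)/def2-SVP in the gas phase that comes to 34.9 kcal/mol.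

Now the same level stripped of its dispersion term. The climb comes out as a 70.3 kcal/mol barrier in electronic energy above the minimum at the reactant end of the path at B3LYP/def2-SVP//B3LYP-D3(BJ)/def2-SVP in the gas phase. The ends of the path are separated by a reaction energy in electronic energy between the minima at the two ends of the path at B3LYP/def2-SVP//B3LYP-D3(BJ)/def2-SVP in the gas phase that comes to 35.0 kcal/mol. As for the correction itself, at B3LYP-D3(BJ)/def2-SVP, in electronic energy, the D3(BJ) dispersion term moves the barrier, counted from the minimum at the reactant end of the path, by 0.6 kcal/mol, which counts as about the same.

Then the remaining level. The computed climb is a 68.3 kcal/mol barrier in electronic energy above the minimum at the reactant end of the path at M06-2X/def2-TZVP//B3LYP-D3(BJ)/def2-SVP in the gas phase. Between the end points stands a reaction energy in electronic energy between the minima at the two ends of the path at M06-2X/def2-TZVP//B3LYP-D3(BJ)/def2-SVP in the gas phase that comes to 27.0 kcal/mol. For the shift against the geometry's own level, in electronic energy in the gas phase, the change from B3LYP-D3(BJ)/def2-SVP to M06-2X/def2-TZVP//B3LYP-D3(BJ)/def2-SVP lowers the barrier, counted from the minimum at the reactant end of the path, by 1.3 kcal/mol.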